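When `CC1=[N+]([O-])CCC1` meets `C/C=C\C(F)(F)F`, which alkene carbon ends up on oxygen, and which of the names exo and endo goes with which barrier? One molecule is the dipole, labelled `C[C:5]1=[N+:4]([O-:9])CCC1`: a five-membered ring in which N4 carries the positive formal charge, O9, outside the ring, carries the negative one, and C5, doubly bonded to N4, bears a methyl group. The other is the alkene, labelled `C/[CH:2]=[CH:6]\C(F)(F)F`: C2 bears a methyl group, C6 bears a trifluoromethyl group, and a double bond joins the two. The dipole presents C5 and O9 as its two ends, and the alkene presents C2 and C6: two pairings are possible. In one pairing, drawn as `C[C:5]1=[N+:4]([O-:9])CCC1.C/[CH:2]=[CH:6]\C(F)(F)F>>C[C@:5]12CCC[N:4]1[O:9][C@H:6](C(F)(F)F)[C@@H:2]2C`, C5-C2 and O9-C6 form. In the other, drawn as `C[C:5]1=[N+:4]([O-:9])CCC1.C/[CH:2]=[CH:6]\C(F)(F)F>>C[C@@:5]12CCC[N:4]1[O:9][C@H:2](C)[C@@H:6]2C(F)(F)F`, C5-C6 and O9-C2 form. Either way a new five-membered ring closes through C5, N4, O9 and both alkene carbons, and it shares an edge with the old ring. C5-N4 drops to a single bond, and C2-C6 drops to a single bond, in both pairings. Each pairing comes in two forms with identical bonds, told apart by the names exo and endo, with methyl as the reference group. Four paths result: the exo methyl-bearing carbon at carbon path, the endo methyl-bearing carbon at oxygen path, the exo methyl-bearing carbon at oxygen path and the endo methyl-bearing carbon at carbon path. Here at carbon means that C2 bonds to C5, and at oxygen means that C2 bonds to O9.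

Throughout, bond orders are Wiberg bond orders in the IAO basis, at B3LYP-D3(BJ)/def2-SVP. How far have the new bonds come at each transition state? How high is each barrier? What reaction energy does each product carry?

In the exo form of the C5-C2 pairing, C5-C2 has made 44% of its change in bond order at the transition state of the exo methyl-bearing carbon at carbon path, and O9-C6 has made 39% of its change in bond order. This saddle point shows a synchronicity of 0.94 at the transition state of the exo methyl-bearing carbon at carbon path. In the endo form of the O9-C2 pairing, C5-C6 has made 40% of its change in bond order at the transition state of the endo methyl-bearing carbon at oxygen path, and O9-C2 has made 49% of its change in bond order. That structure has a synchronicity of 0.90 at the transition state of the endo methyl-bearing carbon at oxygen path. The exo form of the same pairing gives the following: C5-C6 has made 39% of its change in bond order at the transition state of the exo methyl-bearing carbon at oxygen path, and O9-C2 has made 45% of its change in bond order. Its saddle point has a synchronicity of 0.92 at the transition state of the exo methyl-bearing carbon at oxygen path. Back at the pairing of C5 with C2, in the endo form, C5-C2 has made 48% of its change in bond order at the transition state of the endo methyl-bearing carbon at carbon path, and O9-C6 has made 42% of its change in bond order. Here the saddle point has a synchronicity of 0.94 at the transition state of the endo methyl-bearing carbon at carbon path. As for position along the path, the transition state is central in all four paths.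

Energies come next, and here unless something else is named, an energy here is an electronic energy at ωB97M-V/def2-TZVP on geometries from B3LYP-D3(BJ)/def2-SVP in the gas phase and a barrier is counted from the separated molecules. In the calculation, in rising order of the barrier in electronic energy above the separated molecules at ωB97M-V/def2-TZVP//B3LYP-D3(BJ)/def2-SVP in the gas phase: the endo methyl-bearing carbon at oxygen path, 9.9 kcal/mol; the exo methyl-bearing carbon at oxygen path, 11.4 kcal/mol; the exo methyl-bearing carbon at carbon path, 14.5 kcal/mol, and the endo methyl-bearing carbon at carbon path, 14.9 kcal/mol, about the same. For the two paths at oxygen, the endo methyl-bearing carbon at oxygen path is favoured over the exo methyl-bearing carbon at oxygen path, of the paths computed. In that pair, the barrier in electronic energy above the separated molecules at ωB97M-V/def2-TZVP//B3LYP-D3(BJ)/def2-SVP in the gas phase of the exo methyl-bearing carbon at oxygen path lies 1.5 kcal/mol above that of the endo methyl-bearing carbon at oxygen path. Between the two endo paths, the barrier in electronic energy above the separated molecules at ωB97M-V/def2-TZVP//B3LYP-D3(BJ)/def2-SVP in the gas phase of the endo methyl-bearing carbon at carbon path lies 5.0 kcal/mol above that of the endo methyl-bearing carbon at oxygen path. Across the two pairings, the barrier in electronic energy above the separated molecules at ωB97M-V/def2-TZVP//B3LYP-D3(BJ)/def2-SVP in the gas phase of the endo methyl-bearing carbon at oxygen path lies 4.6 kcal/mol below that of the exo methyl-bearing carbon at carbon path. The series as a whole spans a range of 5.0 kcal/mol between the lowest and the highest value of the barrier in electronic energy above the separated molecules at ωB97M-V/def2-TZVP//B3LYP-D3(BJ)/def2-SVP in the gas phase in the series.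

Now the reaction energies. The product `C[C@H]1[C@@H](C(F)(F)F)ON2CCC[C@]12C` comes with a reaction energy on the exo methyl-bearing carbon at carbon path of -28.1 kcal/mol in electronic energy between the separate, relaxed molecules of the two sides at ωB97M-V/def2-TZVP//B3LYP-D3(BJ)/def2-SVP in the gas phase. The product `C[C@H]1ON2CCC[C@@]2(C)[C@H]1C(F)(F)F` comes with a reaction energy on the endo methyl-bearing carbon at oxygen path of -31.3 kcal/mol in electronic energy between the separate, relaxed molecules of the two sides at ωB97M-V/def2-TZVP//B3LYP-D3(BJ)/def2-SVP in the gas phase. The product `C[C@@H]1ON2CCC[C@@]2(C)[C@@H]1C(F)(F)F` comes with a reaction energy on the exo methyl-bearing carbon at oxygen path of -30.9 kcal/mol in electronic energy between the separate, relaxed molecules of the two sides at ωB97M-V/def2-TZVP//B3LYP-D3(BJ)/def2-SVP in the gas phase. The product `C[C@H]1[C@@H](C(F)(F)F)ON2CCC[C@@]12C` comes with a reaction energy on the endo methyl-bearing carbon at carbon path of -29.1 kcal/mol in electronic energy between the separate, relaxed molecules of the two sides at ωB97M-V/def2-TZVP//B3LYP-D3(BJ)/def2-SVP in the gas phase. Does the reaction energy go along with the barrier here? Among the four paths, in every pair that differs in both, the lower barrier in electronic energy above the separated molecules at ωB97M-V/def2-TZVP//B3LYP-D3(BJ)/def2-SVP in the gas phase goes with the lower reaction energy between the separate, relaxed molecules of the two sides; in one further pair the barrier differs though the reaction energy does not.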